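What the forecaster had in hand: the structures, the bonds that change, the level, the medium and the question asked. It had no number of the calculation. Start where it started, with the step as drawn: `COC(=O)[C:2]1=[C:4](Br)[O:7][C:10](=[O:5])[C:3]1=[O:8]>>COC(=O)[C:2]([C:4](Br)=[O:7])=[C:3]=[O:8].[C-:10]#[O+:5]`. As drawn, from left to right, this step is a loss of carbon monoxide from a furan-2,3-dione to an alpha-oxoketene.

Reading the left side: the ring has five atoms, C2, C4, O7, C10 and C3. C2 carries the ester group and C4 carries the bromine. C3 carries O8, C10 carries O5, and C10 sits between O7 and C3. On the right, C10 has left with O5 as carbon monoxide, so O7-C10 and C10-C3 both break. What remains is an open chain with C2 bonded to the ester group, to C3 and to C4. C3 now belongs to the ketene unit with O8, and C4 keeps the bromine and holds O7. In the same step O7-C4 rises to a double bond, C3-C2 rises to a double bond, C10-O5 rises to a triple bond and C2-C4 drops to a single bond.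

The forecaster pictured both bonds to C10 letting go in one event. It reasoned that the ester group and the bromine would spread the charge on the opening fragment. It thought that losing two adjacent ring carbonyls would push the step along as well. The forecaster concluded that these effects should keep the barrier down. It reasoned that C10-C3 would be the weaker bond since it lies between two carbonyls. It expected that bond to stretch further at the saddle point. The forecaster thought that O7-C10 would pick up some double-bond character early and hold on longer. The forecaster judged that one bond well along and the other moderately along would place the transition state in a central position overall.

Now the height of the step. What follows is electronic energy at ωB97M-V/def2-TZVP on geometries from B3LYP-D3(BJ)/def2-SVP in the gas phase wherever nothing else is named, with each barrier counted from the minimum at the reactant end of the path. For this step the calculation arrives at a 21.3 kcal/mol barrier in electronic energy above the minimum at the reactant end of the path at ωB97M-V/def2-TZVP//B3LYP-D3(BJ)/def2-SVP in the gas phase. The blind forecast of 24.0 kcal/mol for the barrier in electronic energy above the minimum at the reactant end of the path at ωB97M-V/def2-TZVP//B3LYP-D3(BJ)/def2-SVP in the gas phase came out 2.7 kcal/mol too high. The other end of the path comes with a reaction energy in electronic energy between the minima at the two ends of the path at ωB97M-V/def2-TZVP//B3LYP-D3(BJ)/def2-SVP in the gas phase that comes to 0.8 kcal/mol. The path runs in one stage.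

On to the geometry, taking the two bonds to C10 one at a time. The carbon-oxygen side has O7-C10 at 1.41 Å at the reactant end of the path and O7-C10 at 2.11 Å at the transition state. The forecast of 1.75 Å for O7-C10 came out 0.36 Å too short. The carbon-carbon side has C10-C3 at 1.56 Å at the reactant end of the path and C10-C3 at 2.00 Å at the transition state. The forecast of 2.05 Å for C10-C3 came out 0.05 Å too long, which counts as a hit.

That leaves the look of the transition state. By bond order is meant the Wiberg bond order in the IAO basis, by charge the IAO charge, at B3LYP-D3(BJ)/def2-SVP. How far have the two breaking bonds come there? The saddle point has an O7-C10 bond order of 0.20 at the transition state beside a C10-C3 bond order of 0.42. The bonds of the remaining chain carry an O7-C4 bond order of 1.68, a C3-C2 bond order of 1.34 and a C2-C4 bond order of 1.17. The two carbonyl units show a C10-O5 bond order of 2.43 and a C3-O8 bond order of 1.97. O7-C10 stands at 79% of its change in bond order, and C10-C3 stands at 53% of its change in bond order. O7-C10 is further along than C10-C3 at the transition state. The guess that C10-C3 would stretch further and O7-C10 would hold on longer was a miss. On average the two breaking bonds stand at 66% of their change in bond order at the transition state, with a synchronicity of 0.80 at the transition state. The blind forecast that the transition state would be central does not hold: the transition state is late.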